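Let us put on the board what the forecaster could see and what it could not. It had the two drawn structures, `[H]/N=C\[CH:8](C)[CH:2](O)[C-:4]=[NH2+:9]` going to `[H]/N=C\[CH:8](C)/[C:4]([NH2:9])=[CH:2]\O`, the list of bonds that change, and the level and medium of the calculation; it had no number from that calculation. As drawn, C4 carries a formal negative charge and N9 a formal positive one. C2, next to C4, bears the hydroxyl group and is bonded to C8. C8 itself carries a methyl group and the imine carbon. In the step C8-C2 breaks, C8-C4 forms and C4-N9 drops to a single bond, and in the product C2 and C4 are drawn with a double bond between them.

The forecaster pictured the reactant as an amino-substituted singlet carbene at C4, with C8 sliding across from C2 to C4. It reasoned that the nitrogen lone pair would stabilise the carbene and that this should make any such shift costlier. It thought that a migrating carbon should move less readily than a hydride would. On the other side, the forecaster argued that the imine on C8 could spread charge in the bridged arrangement and that the hydroxyl group on C2 could support positive character developing there. The forecaster judged the neutral product to be much the more stable end, and it expected this to pull the transition state lower and toward the reactant side. The barrier it guessed came from weighing these effects against one another. For the geometry, the forecaster expected a three-membered bridge, with the old bond stretched but still there and the new bond still long. It reasoned that the breaking bond should be stretched less than the forming bond is shortened.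

Now we turn to the computed saddle point, geometry to begin with. The three atoms C8, C2 and C4 form the ring there, with N9 outside it, and the optimised structure has a single imaginary frequency of 560i cm-1. For the bond being made, we find a C8-C4 distance of 2.02 Å at the transition state. The forecast of 2.12 Å for C8-C4 came out 0.10 Å too long, which counts as a hit. The bond being given up starts from a C8-C2 distance of 1.55 Å at the reactant end of the path, and the saddle point shows a C8-C2 distance of 2.10 Å at the transition state. On this second distance, the forecast of 1.92 Å for C8-C2 came out 0.18 Å too short.

How high is the climb? For the convention, the level is M06-2X/def2-TZVP//B3LYP-D3(BJ)/def2-SVP in the gas phase and the energies are given in electronic energy, unless something else is named; a barrier is counted from the minimum at the reactant end of the path. On the optimised geometries alone we get a barrier of 33.8 kcal/mol in electronic energy above the minimum at the reactant end of the path at B3LYP-D3(BJ)/def2-SVP in the gas phase. A second functional yields a barrier of 38.3 kcal/mol in electronic energy above the minimum at the reactant end of the path at ωB97M-V/def2-TZVP//B3LYP-D3(BJ)/def2-SVP in the gas phase. The value we keep on the board is a barrier of 36.9 kcal/mol in electronic energy above the minimum at the reactant end of the path at M06-2X/def2-TZVP//B3LYP-D3(BJ)/def2-SVP in the gas phase. The blind forecast of 24.0 kcal/mol for the barrier in electronic energy above the minimum at the reactant end of the path at M06-2X/def2-TZVP//B3LYP-D3(BJ)/def2-SVP in the gas phase came out 12.9 kcal/mol too low. Across the whole step, the calculation finds a reaction energy in electronic energy between the minima at the two ends of the path at M06-2X/def2-TZVP//B3LYP-D3(BJ)/def2-SVP in the gas phase that comes to -33.6 kcal/mol.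

What remains is where along the change the saddle point lies. A word on definitions: bond orders are Wiberg bond orders in the IAO basis and charges are IAO charges, at B3LYP-D3(BJ)/def2-SVP. In these terms, C8-C4 stands at 40% of its change in bond order at the transition state, and C8-C2 stands at 59% of its change in bond order. By this measure, the guess that the breaking bond would have changed less than the forming bond does not hold. Over both, the two forming and breaking bonds have made 49% of their change in bond order on average. As to position, the blind forecast that the transition state would be early does not hold: the transition state is central.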